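You have two bonds to make in `COC[N:8]=[N+:3]=[N-:5].C[C:4]#[C:7]Br>>COC[n:8]1[n:3][n:5][c:7](Br)[c:4]1C`, N8-C4 and N5-C7, and three that keep their atoms joined but give up bond order: N8-N3, N3-N5 and C4-C7. The step drawn here, read from left to right, is a 1,3-dipolar cycloaddition of an azide to an alkyne. What are the two molecules? On the left stands `COC[N:8]=[N+:3]=[N-:5]`, an azide with a chain of three nitrogen atoms, N8, N3 and N5. N8 is the end that carries the substituent, a methoxymethyl group, joined to it through the methylene carbon. N3, in the middle, bears the formal positive charge, and N5, the bare end, bears the formal negative charge. The partner is `C[C:4]#[C:7]Br`, an alkyne whose triple bond runs between C4 and C7. What sits on those two carbons? C4 carries a methyl group and C7 a bromine atom. Now pair the ends: which nitrogen goes to which carbon? As drawn, the substituted nitrogen N8 binds the methyl-bearing carbon C4, and the bare end N5 binds the bromine-bearing carbon C7. At the saddle point the reacting atoms form a ring of five atoms. What do you find in the drawn product, `COC[n:8]1[n:3][n:5][c:7](Br)[c:4]1C`? It has one new ring, closed through N8, N3, N5, C7 and C4, and each ring atom keeps the substituent it came with. The formal charges of the azide are gone. Electronic energies in the gas phase, barriers from the separated molecules; both levels on geometries from B3LYP-D3(BJ)/def2-SVP. 15.8 kcal/mol at B3LYP-D3(BJ)/def2-SVP, 19.7 kcal/mol at B3LYP-D3(BJ)/def2-TZVP: this step's barrier moves by +3.9 kcal/mol between the two. Among the 125 steps of its class computed alike the median move is +3.6 kcal/mol; between +3.0 kcal/mol and +4.8 kcal/mol lie eight of ten: this step lies inside that span. A next step of this class computed alike: its barrier at B3LYP-D3(BJ)/def2-SVP plus the class's median, give or take 1.2 kcal/mol, is what to expect at B3LYP-D3(BJ)/def2-TZVP: it held in eight of ten or more of these steps. Tried on this step: 19.4 kcal/mol expected, 19.7 kcal/mol found at B3LYP-D3(BJ)/def2-TZVP: off by 0.3 kcal/mol, inside the allowance.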